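Look at what sits on the reacting atoms in this reaction: `Cc1ccc([C:7]2=[CH:5][CH2:9][C:3](=O)[O:6][C@@H:1]2C)cc1>>Cc1ccc(/[C:7]([CH:5]=[CH2:9])=[CH:1]\C)cc1.O=[C:3]=[O:6]`. C1 carries a methyl group and a hydrogen and is bonded to the ring oxygen O6. C3 is the carbonyl carbon of the ring's ester group, and it stands between O6 and the methylene carbon C9. C7, the neighbour of C1, carries the para-methylphenyl group and is double-bonded to C5. The drawn ring holds six atoms. What has to change? C9-C3 breaks and C1-O6 breaks. C9-C5 rises to a double bond, C7-C1 rises to a double bond, O6-C3 rises to a double bond, and C5-C7 drops to a single bond. The ring gives carbon dioxide and a chain that still carries the methyl and para-methylphenyl groups.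

As drawn, from left to right, this step is a retro-hetero-Diels-Alder loss of carbon dioxide from a 3,6-dihydro-2-pyranone to a diene.

What can you not read off the drawing? How high the saddle point lies, and how far that number differs from level to level. The saddle point and the minima on both sides were optimised at B3LYP-D3(BJ)/def2-SVP in the gas phase, and every other level you meet today is a single point on those geometries. Barriers are counted from the minimum at the reactant end of the path; unless something else is named they are given in electronic energy, in the gas phase, at B3LYP-D3(BJ)/def2-SVP.

What does the geometry's own level give? The calculation gives a barrier of 35.2 kcal/mol in electronic energy above the minimum at the reactant end of the path at B3LYP-D3(BJ)/def2-SVP in the gas phase. Beside that barrier stands a reaction energy in electronic energy between the minima at the two ends of the path at B3LYP-D3(BJ)/def2-SVP in the gas phase that comes to -0.4 kcal/mol.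

Now keep the geometries and change the level. What do you get at B3LYP/6-31G(d)? On those geometries you find a barrier of 35.0 kcal/mol in electronic energy above the minimum at the reactant end of the path at B3LYP/6-31G(d)//B3LYP-D3(BJ)/def2-SVP in the gas phase. For the two ends of the path you have a reaction energy in electronic energy between the minima at the two ends of the path at B3LYP/6-31G(d)//B3LYP-D3(BJ)/def2-SVP in the gas phase that comes to 0.7 kcal/mol. Going from B3LYP-D3(BJ)/def2-SVP to B3LYP/6-31G(d)//B3LYP-D3(BJ)/def2-SVP, in electronic energy in the gas phase, moves the barrier, counted from the minimum at the reactant end of the path, by 0.2 kcal/mol, which counts as about the same.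

And with the basis set changed, at B3LYP/def2-SVP? Here you find a barrier of 35.8 kcal/mol in electronic energy above the minimum at the reactant end of the path at B3LYP/def2-SVP//B3LYP-D3(BJ)/def2-SVP in the gas phase. Its partner is a reaction energy in electronic energy between the minima at the two ends of the path at B3LYP/def2-SVP//B3LYP-D3(BJ)/def2-SVP in the gas phase that comes to 0.0 kcal/mol. Going from B3LYP-D3(BJ)/def2-SVP to B3LYP/def2-SVP//B3LYP-D3(BJ)/def2-SVP, in electronic energy in the gas phase, moves the barrier, counted from the minimum at the reactant end of the path, by 0.6 kcal/mol, which counts as about the same.

Turn to another name, PBE0-D3(BJ)/def2-TZVP. How high is the saddle point there? You read a barrier of 37.6 kcal/mol in electronic energy above the minimum at the reactant end of the path at PBE0-D3(BJ)/def2-TZVP//B3LYP-D3(BJ)/def2-SVP in the gas phase. The two ends stand at a reaction energy in electronic energy between the minima at the two ends of the path at PBE0-D3(BJ)/def2-TZVP//B3LYP-D3(BJ)/def2-SVP in the gas phase that comes to 3.4 kcal/mol. Going from B3LYP-D3(BJ)/def2-SVP to PBE0-D3(BJ)/def2-TZVP//B3LYP-D3(BJ)/def2-SVP, in electronic energy in the gas phase, raises the barrier, counted from the minimum at the reactant end of the path, by 2.4 kcal/mol.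

Two levels remain, and they share a name. Begin with ωB97X-D/def2-SVP, which yields a barrier of 42.5 kcal/mol in electronic energy above the minimum at the reactant end of the path at ωB97X-D/def2-SVP//B3LYP-D3(BJ)/def2-SVP in the gas phase. With it goes a reaction energy in electronic energy between the minima at the two ends of the path at ωB97X-D/def2-SVP//B3LYP-D3(BJ)/def2-SVP in the gas phase that comes to 4.2 kcal/mol. Going from B3LYP-D3(BJ)/def2-SVP to ωB97X-D/def2-SVP//B3LYP-D3(BJ)/def2-SVP, in electronic energy in the gas phase, raises the barrier, counted from the minimum at the reactant end of the path, by 7.4 kcal/mol.

What about ωB97X-D/def2-TZVP? On the same geometries you find a barrier of 39.7 kcal/mol in electronic energy above the minimum at the reactant end of the path at ωB97X-D/def2-TZVP//B3LYP-D3(BJ)/def2-SVP in the gas phase. With it goes a reaction energy in electronic energy between the minima at the two ends of the path at ωB97X-D/def2-TZVP//B3LYP-D3(BJ)/def2-SVP in the gas phase that comes to -0.7 kcal/mol. Going from B3LYP-D3(BJ)/def2-SVP to ωB97X-D/def2-TZVP//B3LYP-D3(BJ)/def2-SVP, in electronic energy in the gas phase, raises the barrier, counted from the minimum at the reactant end of the path, by 4.5 kcal/mol.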